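The two reactants are `CC/[CH:2]=[N+:4](/C)[O-:3]` and `C[C:6]([N+](=O)[O-])=[CH2:8]`. In the first, C2 carries an ethyl group and a hydrogen and is drawn with a double bond to N4; N4 bears a methyl group and a positive formal charge, and O3 next to it bears the negative one. In the second, C6 carries a methyl group and a nitro group, while C8 is an unsubstituted methylene end. The product `CC[C@H:2]1[N:4](C)[O:3][CH2:8][C@:6]1(C)[N+](=O)[O-]` is a ring of five atoms. To reach it, C2-C6 forms and O3-C8 forms, C2-N4 drops to a single bond, and C6-C8 drops to a single bond. C6 ends up with four non-hydrogen neighbours, next to the ethyl-bearing C2. The reacting atoms form a ring of five at the saddle point, which is of the endo kind.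

From the structures alone, the forecaster reasoned that the nitro group should pull electron density out of the alkene. It thought the alkyl-substituted dipole would be a good frontier-orbital partner for such an alkene, so the addition should be easy compared with that to an unactivated alkene. The forecaster argued that joining two substituted carbons would cost something in return. It reasoned as well that counting from separated molecules should make the barrier of a polar cycloaddition appear smaller. For the reaction energy, the forecaster expected a large release from trading two pi bonds for two sigma bonds, which it thought would be tempered by the new ring and by the fully substituted carbon bearing the nitro group.

A convention comes before any energy: unless something else is named, an energy here is an electronic energy at ωB97M-V/def2-TZVP on geometries from B3LYP-D3(BJ)/def2-SVP in the gas phase, and a barrier is counted from the separated molecules. For this saddle point the calculation gives a barrier of 8.8 kcal/mol in electronic energy above the separated molecules at ωB97M-V/def2-TZVP//B3LYP-D3(BJ)/def2-SVP in the gas phase. On the height of the climb, the blind forecast of 13.0 kcal/mol for the barrier in electronic energy above the separated molecules at ωB97M-V/def2-TZVP//B3LYP-D3(BJ)/def2-SVP in the gas phase was 4.2 kcal/mol too high. The blind forecast of -25.0 kcal/mol for the reaction energy in electronic energy between the separate, relaxed molecules of the two sides at ωB97M-V/def2-TZVP//B3LYP-D3(BJ)/def2-SVP in the gas phase was 5.8 kcal/mol too high.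

The same saddle point can be quoted in other kinds of energy. As the next kind, going from electronic energy to electronic energy with zero-point energy at B3LYP-D3(BJ)/def2-SVP in the gas phase raises the barrier, counted from the separated molecules, by 1.7 kcal/mol. With thermal terms included, going from electronic energy to enthalpy at B3LYP-D3(BJ)/def2-SVP in the gas phase raises the barrier, counted from the separated molecules, by 1.1 kcal/mol. The free energy of activation is the free-energy difference between the saddle point and its reference state, the quantity that enters the rate constant in transition-state theory. In the harmonic treatment, going from electronic energy to free energy (harmonic, 1 atm) at B3LYP-D3(BJ)/def2-SVP in the gas phase raises the barrier, counted from the separated molecules, by 15.3 kcal/mol. The standard state is a further choice, and at the other one the result is a barrier of 22.2 kcal/mol in free energy (harmonic, 1 M) above the separated molecules at ωB97M-V/def2-TZVP//B3LYP-D3(BJ)/def2-SVP in the gas phase. With the low modes treated after Grimme, the optimised structures yield a barrier of 24.3 kcal/mol in free energy (low modes after Grimme, 1 atm) above the separated molecules at ωB97M-V/def2-TZVP//B3LYP-D3(BJ)/def2-SVP in the gas phase.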